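Which bonds are made and broken when the two molecules of `CC(C)(c1cccc(Cl)c1)[C:7]#[CH:8].Cl[B:6](Cl)[Cl:9]>>CC(C)(c1cccc(Cl)c1)/[C:7](=[CH:8]/[Cl:9])[B:6](Cl)Cl` react, and what stands at each reacting atom on the two sides? C7-B6 and C8-Cl9 are the two new bonds, and B6-Cl9 is lost. As drawn, from left to right, this step is a haloboration of an alkyne, boron and the halogen adding to one side over four centres. On the left stand two molecules. One of them, `[CH:8]#[C:7]C(C)(C)c1cccc(Cl)c1`, is a terminal alkyne: C7 and C8 are joined by a triple bond, C8 carries one hydrogen, and C7 carries a saturated carbon. That carbon bears two methyl groups and a benzene ring, and the chlorine on this ring stands meta to the point of attachment. The other molecule, `Cl[B:6](Cl)[Cl:9]`, is boron trichloride: B6 carries three chlorine atoms, and Cl9 is one of them. On the right stands a single molecule, `CC(C)(/[C:7](=[CH:8]/[Cl:9])[B:6](Cl)Cl)c1cccc(Cl)c1`, a chloroalkene that bears a dichloroboryl group. In it, C7 and C8 are joined by a double bond. C7 carries B6 and the saturated carbon with its two methyl groups and its ring. C8 carries Cl9 and a hydrogen. B6 is bonded to C7 and to two chlorine atoms. Cl9 passes from B6 to C8, and C7 takes its place as the third partner of B6. As drawn, B6 and Cl9 stand cis across the double bond, and the saturated carbon stands trans to Cl9. Reaction energies are differences between the separate, relaxed molecules of the two sides; electronic energies in the gas phase are used throughout; the geometries come from B3LYP-D3(BJ)/def2-SVP and stay the same at both levels. For this step the calculation gives a reaction energy of -20.2 kcal/mol at B3LYP-D3(BJ)/def2-SVP and of -16.1 kcal/mol at B3LYP-D3(BJ)/def2-TZVP, a shift of +4.1 kcal/mol. Over 87 counted steps of this class, shifts run from +2.4 kcal/mol to +4.2 kcal/mol in eight cases of ten, with a median of +3.3 kcal/mol; this step, one of those counted, lies inside that span. For a further step of this class, its reaction energy at B3LYP-D3(BJ)/def2-SVP plus 3.3 kcal/mol stands for the one at B3LYP-D3(BJ)/def2-TZVP, with a margin of 0.9 kcal/mol, as far as that span reaches from the median; such a margin covers the move from one level to the other and says nothing of the error left at the second. For this step the rule yields -20.2 kcal/mol plus 3.3 kcal/mol, that is -16.9 kcal/mol, where B3LYP-D3(BJ)/def2-TZVP gives -16.1 kcal/mol; the two values lie 0.8 kcal/mol apart, inside the margin; the rule aside, 4.1 kcal/mol separates the value at B3LYP-D3(BJ)/def2-SVP from the value at B3LYP-D3(BJ)/def2-TZVP.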